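Bonds to make and break in `CC(=O)c1cc[c:4]([S@@+:8]([CH2-:6])[CH2:2][CH3:9])cc1>>CC(=O)c1cc[c:4]([S:8][CH3:6])cc1.[CH2:2]=[CH2:9]`: H9-C6 forms, while H9-C9 and C2-S8 break. As drawn, from left to right, this step is an alpha',beta elimination of a free sulfonium ylide over five centres, the ylide carbon taking the beta hydrogen, giving an alkene and a sulfide. The reactant is `[CH2-:6][S@@+:8]([CH2:2][CH3:9])[c:4]1ccc(C(C)=O)cc1`, neutral overall: S8 carries the formal positive charge, C6 the formal negative one, and the two are directly bonded. Note for later: S8 bears three carbons, namely the methylene carbon C6, the ethyl carbon C2 and the ring carbon C4, and it is a stereocentre as drawn. The ethyl group runs from C2 to C9, and C9 is its methyl end, holding H9 and two further hydrogens. C6 has two hydrogens. The benzene ring has S8 on C4 and an acetyl group on the para carbon. The product side is two molecules, `[CH3:6][S:8][c:4]1ccc(C(C)=O)cc1` and `[CH2:2]=[CH2:9]`. C6 is now a methyl carbon holding the former H9, and S8 is an uncharged sulfide sulfur bearing two carbons. C9-C2 rises to a double bond, and that pair of carbons leaves as ethene. The geometries come from B3LYP-D3(BJ)/def2-SVP; the barriers, electronic energies in the gas phase, count from the reactant at its lowest located minimum. At B3LYP-D3(BJ)/def2-SVP this step's barrier is 11.7 kcal/mol, at B3LYP-D3(BJ)/def2-TZVP 15.2 kcal/mol: a move by +3.5 kcal/mol. The median move among 62 steps of its class computed alike is +3.5 kcal/mol; between +3.1 kcal/mol and +4.0 kcal/mol fall eight of ten moves: this step lies inside that span. Take what B3LYP-D3(BJ)/def2-SVP gives for the barrier of a next step computed alike, add the class's median, and the result estimates the B3LYP-D3(BJ)/def2-TZVP barrier within an allowance of 0.5 kcal/mol: eight of ten or more of the steps counted came within the allowance. This step's own barriers, 11.7 kcal/mol at B3LYP-D3(BJ)/def2-SVP and 15.2 kcal/mol at B3LYP-D3(BJ)/def2-TZVP, differ by 3.5 kcal/mol; once the median is added the distance is 0.0 kcal/mol (the sum: 15.2 kcal/mol): within the allowance. None of the 62 steps counted is this step.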